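I start with the ring, `COC(=O)[c:7]1[n:1][n:5][cH:11][n:8][n:2]1`. The ester group sits on C7, and C11 carries a hydrogen. The ring has six atoms: C7, N1, N5, C11, N8 and N2. Now the partner, `C[C:3]#[CH:6]`. A methyl group sits on C3, and C6 carries a hydrogen. The right side of the step is `COC(=O)[C@@:7]12[N:1]=[N:5][C@@H:11]([N:8]=[N:2]1)[C:3](C)=[CH:6]2`.

As drawn, from left to right, this step is a Diels-Alder reaction of an azine with an alkyne.

I match the ends. C6, the alkyne end with the hydrogen, is bonded to C7, the ring carbon with the ester group. C3, the alkyne end with the methyl group, is bonded to C11, the ring carbon with the hydrogen. So C7-C6 and C11-C3 are the two new bonds. C6-C3 is drawn triple on the left and double on the right. N1-N5 rises to a double bond, and N2-N8 rises to a double bond. C7-N1 drops to a single bond, and so does C7-N2. N5-C11 and N8-C11 drop to single bonds as well. C7 and C11 are now bridgeheads, joined by three bridges of two atoms each.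

The saddle point and the minima on both sides were optimised at B3LYP-D3(BJ)/def2-SVP. Every other level here is a single point on those geometries. That leaves me with open questions. How high is the barrier to these two new bonds? How far does the number shift from level to level, and in which direction?

Energies are given in electronic energy at B3LYP-D3(BJ)/def2-SVP in the gas phase and a barrier is counted from the separated molecules, unless something else is named.

I take the shifts first, in the order the names suggest. I begin with the level that changes the basis set alone. In electronic energy in the gas phase, the change from B3LYP-D3(BJ)/def2-SVP to B3LYP-D3(BJ)/def2-TZVP//B3LYP-D3(BJ)/def2-SVP raises the barrier, counted from the separated molecules, by 2.7 kcal/mol.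

Next is the level that changes the functional alone. In electronic energy in the gas phase, the change from B3LYP-D3(BJ)/def2-SVP to ωB97X-D/def2-SVP//B3LYP-D3(BJ)/def2-SVP raises the barrier, counted from the separated molecules, by 3.7 kcal/mol.

The last level changes both names. In electronic energy in the gas phase, the change from B3LYP-D3(BJ)/def2-SVP to ωB97X-D/6-311+G(d,p)//B3LYP-D3(BJ)/def2-SVP raises the barrier, counted from the separated molecules, by 4.6 kcal/mol.

Now the barriers themselves, in the same order. My starting point is a barrier of 10.6 kcal/mol at B3LYP-D3(BJ)/def2-SVP in the gas phase, in electronic energy, above the separated molecules. Then comes a barrier of 13.3 kcal/mol at B3LYP-D3(BJ)/def2-TZVP//B3LYP-D3(BJ)/def2-SVP in the gas phase, in electronic energy, above the separated molecules. Next stands a barrier of 14.3 kcal/mol at ωB97X-D/def2-SVP//B3LYP-D3(BJ)/def2-SVP in the gas phase, in electronic energy, above the separated molecules. The list closes with a barrier of 15.2 kcal/mol at ωB97X-D/6-311+G(d,p)//B3LYP-D3(BJ)/def2-SVP in the gas phase, in electronic energy, above the separated molecules.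

One question is left: what separates the two sides of the step? I begin with a reaction energy of -43.9 kcal/mol at B3LYP-D3(BJ)/def2-SVP in the gas phase, in electronic energy, between the separate, relaxed molecules of the two sides. Then comes a reaction energy of -39.5 kcal/mol at B3LYP-D3(BJ)/def2-TZVP//B3LYP-D3(BJ)/def2-SVP in the gas phase, in electronic energy, between the separate, relaxed molecules of the two sides. Next stands a reaction energy of -45.9 kcal/mol at ωB97X-D/def2-SVP//B3LYP-D3(BJ)/def2-SVP in the gas phase, in electronic energy, between the separate, relaxed molecules of the two sides. The list closes with a reaction energy of -43.9 kcal/mol at ωB97X-D/6-311+G(d,p)//B3LYP-D3(BJ)/def2-SVP in the gas phase, in electronic energy, between the separate, relaxed molecules of the two sides.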